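What lay before the forecaster was the pair of drawn structures, the list of bonds that change, and the setting in which the numbers were wanted; no length, no bond order and no energy of the calculation was available to it. The reactant is `O=Cc1[cH:5][cH:1][cH:6][c:12]([O:9][CH2:2][CH:10]=[CH2:3])[cH:8]1`, an allyl aryl ether whose benzene ring also carries an aldehyde group. The product is `O=CC1=[CH:8][C:12](=[O:9])[C@H:6]([CH2:3][CH:10]=[CH2:2])[CH:1]=[CH:5]1`, a cyclohexadienone with the allyl group now on a ring carbon next to the carbonyl carbon. Reading the two drawings against each other, C6-C3 forms and O9-C2 breaks. The six atoms O9, C2, C10, C3, C6 and C12 are those through which the allyl group passes from oxygen to carbon. The further labelled atoms C1, C5 and C8 belong to the ring that is redrawn as a dienone.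

The forecaster reasoned that the main cost of the step would be the giving up of the benzene ring's special stabilisation in a product drawn as a dienone. It thought that the aldehyde group would add somewhat to that cost, and it expected this addition to be small. The forecaster assumed that a cyclic transition state would pay for freezing the allyl chain and for nothing further in entropy, and from these considerations it guessed its barrier. On geometry, the forecaster argued that the breaking of the ether linkage should run further than the making of the bond to the ring carbon, so that both partial bonds should be stretched. The forecaster judged that the forming contact should be the longer of the two. As to position along the path, it concluded that the transition state would be central.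

The optimised saddle point is a chair in which the six atoms named above form a ring. The geometry comes before any energy. For the new carbon-carbon contact the calculation finds C6-C3 at 2.19 Å at the transition state, against C6-C3 at 1.57 Å at the product end of the path. On this distance, the blind forecast of 2.25 Å for C6-C3 at the transition state was 0.06 Å too long, which counts as a hit. The ether bond starts from O9-C2 at 1.42 Å at the reactant end of the path, and the saddle point has O9-C2 at 2.14 Å at the transition state. The forecast of 2.00 Å for O9-C2 was 0.14 Å too short, which counts as a hit.

How far each bond has come is a matter of bond orders, and a convention is needed: by bond order is meant the Wiberg bond order in the IAO basis, by charge the IAO charge, at B3LYP-D3(BJ)/def2-SVP. The saddle point shows C6-C3 with a bond order of 0.38 at the transition state and O9-C2 with a bond order of 0.29. Expressed as progress, C6-C3 has made 40% of its change in bond order, while O9-C2 has made 70% of its change in bond order. The bonds of the allyl fragment stand at C2-C10 with a bond order of 1.52 and C10-C3 with a bond order of 1.41, and on the ring side the computed structure has C12-O9 with a bond order of 1.46 and C6-C12 with a bond order of 1.17. Over the pair that is made and unmade, the two forming and breaking bonds have made 55% of their change in bond order on average. With regard to where the saddle point lies on the path, the blind forecast that the transition state would be central holds: this is a central transition state.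

The energies remain. Their convention is as follows: the level is ωB97M-V/def2-TZVP//B3LYP-D3(BJ)/def2-SVP in the gas phase and the energies are given in free energy (low modes after Grimme, 1 M), unless something else is named; a barrier is counted from the reactant at its lowest located minimum. The product side lies at a reaction energy of 9.8 kcal/mol in free energy (low modes after Grimme, 1 M) between the separate, relaxed molecules of the two sides at ωB97M-V/def2-TZVP//B3LYP-D3(BJ)/def2-SVP in the gas phase. A continuum treatment was also tried: going from the gas phase to a conductor-like polarizable continuum model of toluene at B3LYP-D3(BJ)/def2-SVP, in electronic energy, lowers the barrier, counted from the reactant at its lowest located minimum, by 1.1 kcal/mol. The dependence on the functional is documented too, for with the saddle point and the minima on both sides kept as optimised at B3LYP-D3(BJ)/def2-SVP, the barrier in free energy (low modes after Grimme, 1 M) above the reactant at its lowest located minimum in the gas phase comes to 34.5 kcal/mol at B3LYP-D3(BJ)/def2-SVP, 32.4 kcal/mol at B3LYP-D3(BJ)/def2-TZVP, 39.7 kcal/mol at M06-2X/6-311+G(d,p), 41.1 kcal/mol at M06-2X/def2-TZVP and 40.1 kcal/mol at ωB97M-V/def2-TZVP. For the height of the step, the blind forecast of 35.0 kcal/mol for the barrier in free energy (low modes after Grimme, 1 M) above the reactant at its lowest located minimum at ωB97M-V/def2-TZVP//B3LYP-D3(BJ)/def2-SVP in the gas phase was 5.1 kcal/mol too low.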